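The bonds to be made and broken in `C[S@@:2](=[O:1])[CH2:7][CH2:8]c1ccoc1>>C[S:2][OH:1].c1cc([CH:8]=[CH2:7])co1` are these: H8-O1 is the bond to be made, H8-C8 and C7-S2 are the bonds to be broken, C8-C7 is the bond that rises to a double bond, and S2-O1 is the bond that drops to a single bond.

As drawn, from left to right, this step is a sulfoxide syn elimination.

The reactant `C[S@@:2](=[O:1])[CH2:7][CH2:8]c1ccoc1` is a single molecule that holds a sulfoxide group and a furan ring, a five-membered ring with one oxygen atom. S2 carries a methyl group, the oxygen O1 and the methylene carbon C7, and it is drawn as a stereocentre. C7 is joined to C8, a second methylene carbon, and this two-carbon chain links S2 to the ring. C8 bears the ring, attached through a ring carbon with no direct bond to the ring oxygen, along with H8 and one further hydrogen. O1 and H8 belong to the same molecule and are connected through S2, C7 and C8. The methyl group on S2, the furan ring on C8 and the two hydrogens on C7 stand beside the reacting atoms and keep their bonds as drawn.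

The break at C7-S2 divides the molecule into two parts: the methyl group, S2 and O1 on one side, and C7, C8 and the ring on the other. H8 is the one atom that crosses between these parts. One molecule thus gives two. In `C[S:2][OH:1]`, a sulfenic acid, S2 bears the methyl group and O1, and O1 now bears the former H8. In `[CH2:7]=[CH:8]c1ccoc1`, the new carbon-carbon double bond joins C8 to C7, so that the ring now carries a vinyl group with C7 as its methylene end.

In this class one molecule passes through the saddle point; level, geometries and harmonic frequencies: B3LYP-D3(BJ)/def2-SVP; an ideal gas, 298.15 K, 1 atm; barriers count from the reactant at its lowest located minimum.

Added here are the changes in zero-point energy and thermal enthalpy and the entropy term, which is minus the temperature times the change in entropy.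

The barrier goes from 24.1 kcal/mol in electronic energy to 19.7 kcal/mol in free energy: by -4.4 kcal/mol.

The entropy term alone comes to -0.4 kcal/mol: a single molecule keeps its translation and nearly all its rotation on the way to the saddle point.

In the 66 reactions counted for this class the median correction is -4.0 kcal/mol, four in five from -4.8 kcal/mol to -3.1 kcal/mol; here it lies inside that range.

Among these reactions a correction of -4.0 kcal/mol brought the electronic barrier to the one in free energy, within a margin of 0.9 kcal/mol, in at least four cases in five.

For this reaction the median correction gives 20.1 kcal/mol, the computed barrier 19.7 kcal/mol: a gap of 0.4 kcal/mol, inside the margin. On the same geometries the more reliable ωB97M-V/def2-TZVP gives this step an electronic barrier of 35.4 kcal/mol.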